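Look at the groups on the reacting atoms in `[F:7][C:2][F:6].CC(C)(C1OCCO1)[C:5]#[CH:1]>>CC(C)(C1OCCO1)[C:5]1=[CH:1][C@:2]1([F:7])[F:6]`. The step drawn here, read from left to right, is an addition of a singlet carbene to an alkyne (a cyclopropene forms). What is the small molecule on the left? It is difluorocarbene: a lone carbon, C2, carrying two fluorines, F6 and F7. And its partner? It is a terminal alkyne, with the hydrogen on C1 and a quaternary carbon on C5. That quaternary carbon bears two methyl groups and the acetal carbon of a five-membered ring with two oxygens. Count outward from C5 and you reach the quaternary carbon, then the acetal carbon, then the oxygens. How many molecules stand on each side? Two stand on the left and one on the right, `CC(C)([C:5]1=[CH:1][C:2]1([F:7])[F:6])C1OCCO1`, whose new ring has three carbon atoms. Which bonds are new on the product side? Two bonds form, C2-C1 and C2-C5, and both start from the carbene carbon. Which bonds are gone? None is drawn as broken. C1-C5 is drawn triple on the left and double on the right, and C2, the ring's third atom, has no multiple bond.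

A single level serves throughout, B3LYP-D3(BJ)/def2-SVP in the gas phase, for geometries and harmonic frequencies too; both reaction energies are taken between the separate, relaxed molecules of the two sides, the reactant side's energy being taken off the product side's; the class is one in which two molecules become one; each species counts as an ideal gas at 1 atm, 298.15 K. This step has an electronic reaction energy of -57.8 kcal/mol; in free energy it stands at -42.6 kcal/mol: a correction of +15.2 kcal/mol. Two molecules end as one, so free motion has turned into vibration: the entropy term alone comes to +12.3 kcal/mol; the remaining +2.9 kcal/mol of the correction comes from zero-point energy and thermal enthalpy. For the 22,021 computed steps of whatever class in which two molecules become one, the largest with 28 non-hydrogen atoms, around a median of +18.1 kcal/mol, four in five of the corrections lie from +16.1 kcal/mol to +19.7 kcal/mol; without a class to go by, the estimate is the electronic reaction energy plus 18.1 kcal/mol, give or take 2.0 kcal/mol. That count is mostly of cycloadditions, though, and a whole class of any kind can lie outside its margin, often at about 15 kcal/mol. Within the class, over 239 counted steps, the correction has its median at +16.0 kcal/mol; +15.2 kcal/mol to +16.9 kcal/mol holds four of five; the step told here stands at the lower end of that range. To estimate the reaction energy in free energy of a further step of this class, add 16.0 kcal/mol to its electronic reaction energy and allow 0.9 kcal/mol, as far as that range reaches from the median; a margin here is on the correction alone, not on the reaction energy's own accuracy. For this step the coarser estimate is -39.7 kcal/mol, the computed value -42.6 kcal/mol: 2.9 kcal/mol away, outside the coarser rule's margin of 2.0 kcal/mol. The class's rule on this step: -57.8 kcal/mol plus 16.0 kcal/mol gives -41.8 kcal/mol, 0.8 kcal/mol from the computed -42.6 kcal/mol, inside the class's margin of 0.9 kcal/mol; here the class's rule comes nearer. This step's electronic reaction energy is better taken from ωB97M-V/def2-TZVP, which on the same geometries gives -51.0 kcal/mol.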